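`C[C:7]#[N+:6][CH2-:1].C/[CH:8]=[CH:4]\CC#N`

A single group separates the two reactions, the one on C4: cyanomethyl in one member, trifluoromethyl in the other. The cyanomethyl member runs as `C[C:7]#[N+:6][CH2-:1].C/[CH:8]=[CH:4]\CC#N>>C[C:7]1=[N:6][CH2:1][C@@H:8](C)[C@H:4]1CC#N`, and the trifluoromethyl member runs as `C[C:7]#[N+:6][CH2-:1].C/[CH:8]=[CH:4]\C(F)(F)F>>C[C:7]1=[N:6][CH2:1][C@H:8](C)[C@@H:4]1C(F)(F)F`.

Where does that group sit relative to the reacting atoms? C4 is one of the two carbons of the double bond in the alkene partner, and C8, the other one, carries a methyl group in both members. The partner `[CH2-:1][N+:6]#[C:7]C` is shared. Two bonds form, C7-C4 and C1-C8, and C4-C8 drops to a single bond. Each product holds a five-membered ring with one nitrogen in it. The varied group stands directly on an atom that gains a bond.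

That leaves three things open. What does the swap do to the barrier? Does it touch C7-C4, the new bond at the carbon that bears the group, or C1-C8, the new bond at the other carbon of the double bond? And what charge does C4 carry on the way?

Begin with the barrier: unless something else is named, an energy here is an electronic energy at ωB97M-V/def2-TZVP on geometries from B3LYP-D3(BJ)/def2-SVP in the gas phase and a barrier is counted from the separated molecules. In the calculation, going from the trifluoromethyl member to the cyanomethyl member raises the barrier in electronic energy above the separated molecules at ωB97M-V/def2-TZVP//B3LYP-D3(BJ)/def2-SVP in the gas phase by 2.7 kcal/mol, from 2.3 kcal/mol to 5.0 kcal/mol.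

Next come the two transition states, one bond at a time. The charges are IAO charges and the bond orders are of Wiberg's kind, in the IAO basis, at B3LYP-D3(BJ)/def2-SVP. The group stands on C4, and the bond to look at is C7-C4, the new bond at that carbon. How does it compare between the members? The two members are about the same in the C7-C4 distance and the charge on C7, all at the transition state.

Then C1-C8, the new bond at the carbon with the methyl group. How long is it in each member? C1-C8 at the transition state of the trifluoromethyl member, 2.54 Å, is longer than that bond at the transition state of the cyanomethyl member, 2.44 Å. Inside one member, how do the two new bonds compare? C1-C8 at the transition state of the trifluoromethyl member, 2.54 Å, is longer than C7-C4, 2.46 Å, and C7-C4 at the transition state of the cyanomethyl member, 2.44 Å, and C1-C8, 2.44 Å, are about the same.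

How far has each bond come? C1-C8 and C7-C4 are about equally far along at the transition state of the trifluoromethyl member, and at the transition state of the cyanomethyl member, C1-C8 and C7-C4 are about equally far along. As for the place on the path, the transition state is early in both members.

What charge sits on the carbon that bears the group? The charge on C4 at the transition state of the trifluoromethyl member, -0.24 e, is more negative than that at the transition state of the cyanomethyl member, -0.17 e. The other carbon of the double bond, C8, carries a charge of -0.13 e on C8 at the transition state of the trifluoromethyl member and a charge of -0.15 e on C8 at the transition state of the cyanomethyl member.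

Where does each step end, once the ring has closed? The reaction energy in electronic energy between the separate, relaxed molecules of the two sides at ωB97M-V/def2-TZVP//B3LYP-D3(BJ)/def2-SVP in the gas phase for the trifluoromethyl member, -79.2 kcal/mol, is lower than that for the cyanomethyl member, -77.8 kcal/mol.

A second pair of barriers comes from the geometry calculations themselves: the barrier in electronic energy above the separated molecules at B3LYP-D3(BJ)/def2-SVP in the gas phase for the cyanomethyl member, 1.8 kcal/mol, is higher than that for the trifluoromethyl member, -1.6 kcal/mol.

Does the barrier go along with the C1-C8 distance at the transition state?

In this pair the lower barrier in electronic energy above the separated molecules at ωB97M-V/def2-TZVP//B3LYP-D3(BJ)/def2-SVP in the gas phase goes with the longer C1-C8 distance at the transition state.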